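A forecaster working from the drawing alone had the structures, the bonds that change and the question asked, and it had no number of the calculation. The step it faced is this one: `O=C[C:3](/[CH:4]=[CH:6]/CCCC[CH:2]=[CH2:7])=[CH2:8]>>O=C[C:3]1=[CH:4][C@@H:6]2CCCC[C@H:2]2[CH2:7][CH2:8]1`. The step drawn here, read from left to right, is an intramolecular Diels-Alder reaction.

The drawing alone settles a good deal. In the reactant C3 carries the aldehyde group and the methylene end C8, and it is joined to C4. C4 is doubly bonded to C6. A chain of four methylene carbons links C6 to C2, which is doubly bonded to the terminal carbon C7. Two bonds form, C6-C2 and C8-C7. C4-C3 rises to a double bond. C6-C4 drops to a single bond, as do C3-C8 and C2-C7. The drawn product has two six-membered rings sharing a bond. The transition state under discussion is the one with a trans ring fusion.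

The forecaster reasoned that the aldehyde would pull electron density out of the diene and make C8 its electrophilic end. It expected C7 to be the more nucleophilic partner. C8-C7 should therefore be the more advanced bond at the transition state. The forecaster judged that C6-C2 should trail, since it would join two secondary carbons and close the tethered ring. The forecaster expected the barrier of a plain diene meeting a plain alkene, somewhat lowered by the tether and the polarization. The forecaster concluded that the transition state would be central, with both new bonds still long.

How high is the climb? For the energies, energies are given in enthalpy at ωB97X-D/def2-SVP//B3LYP-D3(BJ)/def2-SVP in the gas phase and a barrier is counted from the reactant at its lowest located minimum, unless something else is named. The calculation gives a barrier that comes to 22.2 kcal/mol in enthalpy above the reactant at its lowest located minimum at ωB97X-D/def2-SVP//B3LYP-D3(BJ)/def2-SVP in the gas phase. The blind forecast of 27.0 kcal/mol for the barrier in enthalpy above the reactant at its lowest located minimum at ωB97X-D/def2-SVP//B3LYP-D3(BJ)/def2-SVP in the gas phase proved 4.8 kcal/mol too high. The whole step carries a -52.2 kcal/mol reaction energy in enthalpy between the reactant and the product, each at its lowest located minimum at ωB97X-D/def2-SVP//B3LYP-D3(BJ)/def2-SVP in the gas phase.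

The saddle point itself comes next. The optimised structure has a single imaginary frequency of 419i cm-1, and the path runs in one stage. What separates the reacting ends there? On one side the structure has C6-C2 measuring 2.46 Å at the transition state. The forecast of 2.40 Å for C6-C2 proved 0.06 Å too short, which counts as a hit. Across the other pair of termini stands C8-C7 measuring 2.16 Å. The forecast of 2.15 Å for C8-C7 proved 0.01 Å too short, which counts as a hit. The finished bonds give the scale, with C6-C2 measuring 1.56 Å at the product end of the path and C8-C7 measuring 1.54 Å.

Lengths alone leave open how far the electrons have moved. For that question, bond orders are Wiberg bond orders in the IAO basis and charges are IAO charges, at B3LYP-D3(BJ)/def2-SVP. The two forming bonds have a bond order of 0.24 for C6-C2 at the transition state and a bond order of 0.40 for C8-C7. Along the four-carbon unit the computed structure carries a bond order of 1.27 for C4-C3, a bond order of 1.59 for C6-C4 and a bond order of 1.42 for C3-C8. Between the alkene carbons lies a bond order of 1.55 for C2-C7. Set against the whole path, C6-C2 stands at 25% of its change in bond order, and C8-C7 stands at 39% of its change in bond order. On average the two forming bonds stand at 32% of their change in bond order, with a synchronicity of 0.77 at the transition state. The motion across the saddle point divides as well: C6-C2 makes up 30% of the stretching of the two forming bonds in the imaginary mode, and C8-C7 makes up 70% of the stretching of the two forming bonds in the imaginary mode. The blind forecast that the transition state would be central does not hold: the transition state is early. For steps of this kind the more reliable ωB97M-V/def2-TZVP puts the reaction energy about 5 kcal/mol higher than ωB97X-D/def2-SVP does, which would make it about -47 kcal/mol in enthalpy for this step.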